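Look at `CO[c:6]1c(=O)o[cH:3][cH:4][cH:5]1.FC(F)(F)[C:2]#[CH:7]>>CO[C@@:6]12C(=O)O[C@@H:3]([CH:4]=[CH:5]1)[C:2](C(F)(F)F)=[CH:7]2` and read off what sits on the atoms that react. C6 carries the methoxy group and is bonded to the carbonyl carbon of the ring. C3 carries a hydrogen and is bonded to the ring oxygen. The ring of `CO[c:6]1[cH:5][cH:4][cH:3]oc1=O` has six atoms, and C6 and C3 are linked through C5 and C4 on one side and through the carbonyl carbon and the ring oxygen on the other. On the other partner, C2 carries the trifluoromethyl group and C7 carries a hydrogen. Two bonds form, C6-C7 and C3-C2. In the drawn product, C5-C4 rises to a double bond and C7-C2 is drawn as a double bond.

The step drawn here, read from left to right, is a Diels-Alder reaction of a 2-pyrone with an alkyne.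

So what would you expect from these structures? The forecaster reasoned that the methoxy group on C6 and the ring oxygen at C3 should both enrich the diene. The forecaster expected the largest lobe of the highest occupied orbital at C6. The forecaster reasoned that the trifluoromethyl group should pull density inductively, so C7 should be the more electrophilic end of the alkyne. It expected C6 to pair best with C7, so C6-C7 should change before C3-C2. The forecaster judged that the termini should differ moderately in polarity, so the path should run with one saddle and no intermediate. The pyrone would have to give up delocalization and an alkyne would be a poorer partner than an alkene, while the polarization should lower the barrier somewhat. The forecaster expected the barrier of a normal pericyclic addition, and it expected a transition state midway along the path.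

Now the conventions: barriers are counted from the complex of the two partners; unless something else is named they are given in electronic energy, in the gas phase, at B3LYP-D3(BJ)/def2-SVP. Charges are IAO charges and bond orders are Wiberg bond orders in the IAO basis.

Keep your eye on C6-C7 and C3-C2. 24% into the stretch of the path in which the bonds change, the electronic energy at B3LYP-D3(BJ)/def2-SVP in the gas phase stands at 17.3 kcal/mol above the complex of the two partners; C6-C7 is 2.50 Å long (bond order 0.13), C3-C2 is 2.33 Å long (0.18).

Where does the transition state lie? The transition state comes at 37% of the stretch of the path in which the bonds change. On its position, the blind forecast that the transition state would be central does not hold: judged by how far the bond changes have come at the transition state, 31% on average (under 40% early, over 60% late), the transition state is early; the per cent of the stretch says where it lies on the way, which is another measure.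

How high is the saddle? The calculation gives a barrier of 22.3 kcal/mol in electronic energy above the complex of the two partners at ωB97M-V/def2-TZVP//B3LYP-D3(BJ)/def2-SVP in the gas phase. Beside it stands a barrier of 19.4 kcal/mol in electronic energy above the complex of the two partners at B3LYP-D3(BJ)/def2-SVP in the gas phase. The blind forecast of 22.0 kcal/mol for the barrier in electronic energy above the complex of the two partners at B3LYP-D3(BJ)/def2-SVP in the gas phase lies 2.6 kcal/mol over the calculated value.

Do C6-C7 and C3-C2 change together or one after the other? C6-C7 reaches half of its change at 56% of the stretch of the path in which the bonds change, and C3-C2 reaches half of its change at 45% of that stretch. The blind forecast that C6-C7 would change before C3-C2 along the path has the numbers leaning against it: they put C3-C2 ahead, though not by enough on every measure for a firm call.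

And the overall shape of the path? The forecast that the path would run in one stage holds: along the path the bonds change in one stage.

Now take C6-C7 and C3-C2 again. 77% into the stretch of the path in which the bonds change, the electronic energy at B3LYP-D3(BJ)/def2-SVP in the gas phase stands at 5.9 kcal/mol below the complex of the two partners; C6-C7 is 1.98 Å long (bond order 0.70), C3-C2 is 1.60 Å long (0.90).

The point at 77% of that stretch is not the path's end: its energy stands 28.1 kcal/mol above the minimum at the product end of the path. The step as a whole carries a reaction energy of -34.0 kcal/mol in electronic energy between the minima at the two ends of the path at B3LYP-D3(BJ)/def2-SVP in the gas phase.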